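`C/[C:4](O[CH2:2][C:8]#N)=[N:5]\N`

Four atoms make up the ring in which everything happens here: C2, C4, N5 and C8. The starting material is `C/[C:4](O[CH2:2][C:8]#N)=[N:5]\N`. In it C4 carries a methyl group, an oxygen and a double bond to N5, and N5 in turn carries an amino group. The oxygen on C4 is tied to the methylene carbon C2, and C2 holds the cyano carbon C8. The product is `C[C@:4]1([N:5](N)[C:8]#N)O[CH2:2]1`, a three-membered cyclic ether made of C4, the oxygen and C2, with the cyano group now sitting on N5.

Reading one drawing against the other gives the list of changes. C2-C4 forms and closes the small ring. N5-C8 forms and puts the cyano group on nitrogen. C2-C8 breaks, so the methylene carbon gives up its cyano group. C4-N5 drops to a single bond. In plain terms, the cyano group walks from carbon to nitrogen while the carbon it leaves takes hold of C4.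

That leaves several things open. In what order do the three bonds change? Where on the path does the transition state lie? How high is the climb?

Two conventions are needed for what comes next. For the bonds, by bond order is meant the Wiberg bond order in the IAO basis. For the energies, energies are given in electronic energy at B3LYP-D3(BJ)/def2-SVP in the gas phase, unless something else is named, and a barrier is counted from the minimum at the reactant end of the path.

The middle of the path is a good place to look at the cyano carbon, which sits between its old partner C2 and its new partner N5, and at the gap between C2 and C4 that has to close. In the calculation, 50% into the stretch of the path in which the bonds change, the electronic energy at B3LYP-D3(BJ)/def2-SVP in the gas phase stands at 53.3 kcal/mol above the minimum at the reactant end of the path; C2-C4 is 2.21 Å long (bond order 0.01), N5-C8 is 1.52 Å long (0.77), C2-C8 is 1.81 Å long (0.74).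

The next thing to watch is that gap between C2 and C4, along with the distance from C2 to the departing cyano carbon. On the sequence of the bonds, along the path N5-C8 changes before C2-C8, and along the path C2-C8 changes before C2-C4.

Where is the top of the hill? According to the computed path, the transition state lies at 79% of the stretch of the path in which the bonds change. By the same measure, judged by how far the bond changes have come, the transition state is late.

How much does the climb cost? The path tops out with an 82.1 kcal/mol barrier in electronic energy above the minimum at the reactant end of the path at B3LYP-D3(BJ)/def2-SVP in the gas phase. A single-point energy on the same geometries returns an 87.9 kcal/mol barrier in electronic energy above the minimum at the reactant end of the path at ωB97M-V/def2-TZVP//B3LYP-D3(BJ)/def2-SVP in the gas phase.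

What remains is the far end of the stretch, where the three-membered ring and the bond from nitrogen to the cyano carbon are the things to inspect. There, 100% into the stretch of the path in which the bonds change, the electronic energy at B3LYP-D3(BJ)/def2-SVP in the gas phase stands at 58.6 kcal/mol above the minimum at the reactant end of the path; C2-C4 is 1.70 Å long (bond order 0.86), N5-C8 is 1.34 Å long (1.16), C2-C8 is 2.49 Å long (0.02).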